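`[H]/[N:3]=[CH:2]\CN.C=[CH:8][NH2:7]`

Four atoms make up the ring in which the bonds change at the saddle point: C2, N3, C8 and N7. The imine `[H]/[N:3]=[CH:2]\CN` brings C2 and N3, joined by a double bond as drawn. The enamine `C=[CH:8][NH2:7]` brings C8 and N7, joined by a single bond between the vinyl carbon and the amino group. In the product `C=[CH:8][NH:3][CH:2](CN)[NH2:7]` the partners have been exchanged. C2-N7 forms and places the amino group on the former imine carbon. N3-C8 forms and ties the vinyl group to the former imine nitrogen. N7-C8 breaks. C2-N3 drops to a single bond. The aminomethyl group on C2 and the terminal methylene group next to C8 are drawn alike on both sides of the arrow.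

The saddle point and the minima on both sides were optimised at B3LYP-D3(BJ)/def2-SVP, and each of the other levels enters as a single point on those geometries. How high is the barrier of this four-atom exchange? How far does the number depend on the level named with it? What is the contribution of the dispersion term? For what comes next, the level is B3LYP-D3(BJ)/def2-SVP in the gas phase and the energies are given in electronic energy, unless something else is named; a barrier is counted from the separated molecules.

The shifts are taken ahead of the barriers themselves. With the dispersion term as the only difference, at B3LYP-D3(BJ)/def2-SVP, in electronic energy, the D3(BJ) dispersion term lowers the barrier, counted from the separated molecules, by 5.7 kcal/mol. For the remaining level, in electronic energy in the gas phase, the change from B3LYP-D3(BJ)/def2-SVP to ωB97M-V/def2-TZVP//B3LYP-D3(BJ)/def2-SVP moves the barrier, counted from the separated molecules, by 0.9 kcal/mol, which counts as about the same. As for the barriers themselves, the barrier in electronic energy above the separated molecules in the gas phase, always with the saddle point and the minima on both sides as optimised at B3LYP-D3(BJ)/def2-SVP, comes to 50.8 kcal/mol at B3LYP-D3(BJ)/def2-SVP, 56.5 kcal/mol at B3LYP/def2-SVP and 51.7 kcal/mol at ωB97M-V/def2-TZVP.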